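In `CCC(=O)[C:7]1=[CH:6][C:2](=O)[CH2:9]1>>CCC(=O)[C:7]([CH:6]=[C:2]=O)=[CH2:9]`, which bonds have to be made and broken? The step drawn here, read from left to right, is an electrocyclic ring opening of a cyclobutenone to a vinylketene. What do you have on the left? A four-membered ring of C2, C6, C7 and C9. C2 carries the carbonyl oxygen, C6 one hydrogen, C9 two hydrogens, and C7 a propanoyl group outside the ring. Now take the changes one at a time. C2-C9 breaks, and that is the one bond that goes; no pair of atoms that stood apart on the left is joined on the right. C2-C6 rises to a double bond, and C7-C9 rises to a double bond. C6-C7 drops to a single bond. What do you have on the right, then? An open chain, where C2 is the central carbon of a ketene unit, double-bonded to both oxygen and C6, and C9 is a methylene end on C7. The two levels differ in how the energy is computed, not in the structures: the geometries are those of B3LYP-D3(BJ)/def2-SVP; the energies are electronic, in the gas phase; reaction energies are differences between the reactant and the product, each at its lowest located minimum. For this step the calculation gives a reaction energy of -7.8 kcal/mol at M06-2X/def2-TZVP and of -6.0 kcal/mol at ωB97M-V/def2-TZVP; the shift is +1.8 kcal/mol. In this class, with 919 steps counted, the median shift is +2.5 kcal/mol, with eight of ten between +2.0 kcal/mol and +3.1 kcal/mol; this step, one of those counted, lies under that span. With a further step of this class in hand, add 2.5 kcal/mol to the value at M06-2X/def2-TZVP, and the result estimates that step's reaction energy at ωB97M-V/def2-TZVP, usually to within 0.6 kcal/mol (how far that span reaches from its median); it is the shift's spread that the margin measures: how near either level comes to the true value is another matter. For this step the rule yields -7.8 kcal/mol plus 2.5 kcal/mol, that is -5.3 kcal/mol, where ωB97M-V/def2-TZVP gives -6.0 kcal/mol, a gap of 0.7 kcal/mol, outside the margin.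

How often such an estimate holds was counted on some computed cases of the class; for further cases it may hold less often.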